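How high is the barrier when this ring leaves its chair? Before you answer, turn to the drawing: `c1ccc([C@@H]2CCC[C@@H](N2S(=O)(=O)c2ccc(Cl)cc2)COC([N:3]2[CH2:1][CH2:4][N:6]([CH2:2]C3CC3)[CH2:5][C@H:8]2[CH3:7])=O)cc1`. Find the ring C8-C5-N6-C4-C1-N3, for that is the moving part. You see N3 carrying the carbamate carbonyl, C8 carrying the methyl group C7, and N6 carrying the cyclopropylmethyl group through C2. Beyond the carbamate oxygen sits a piperidine ring bearing a phenyl group and a chlorophenylsulfonyl group. No bond forms or breaks: this is a piperazine ring moving out of its chair. Which chair do you start from? The chair is the one in which C7 on C8 is axial and C2 on N6 is equatorial. The path starts from this chair, which need not be the lower one. Both energies and geometries were produced by OrbMol v2, which is a neural network potential.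

The forecaster saw that N3, carrying the carbamate, sat nearly flat with its lone pair delocalised into the carbonyl, and reasoned that this removed some torsional stiffness, letting the ring leave the chair somewhat more easily than a cyclohexane. The carbon-nitrogen bonds at N3 looked cheap to twist as well, which placed the barrier slightly below the carbocyclic value. The axial methyl C7 seemed the natural start, as an equatorial methyl would clash with the carbamate plane beside it, and the forecaster judged that the twist-boat had to keep C7 pseudo-axial and thereby gained little relief. At N6, the cyclopropylmethyl group was expected to pass from equatorial to pseudo-equatorial with little added strain. The sulfonylated piperidine lay far off behind the flexible ester link and was taken to follow along, at the possible cost of a little folded dispersion contact. The forecaster therefore placed the twist-boat well above the chair, with the flat nitrogen trimming both energies only a little.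

What did the calculation find? From the chair the ring moves to a twist-boat. Barriers start from the starting minimum, as gas-phase electronic energy. On the way, the ring crosses a saddle point 9.1 kcal/mol above the start. The barrier rests on one starting conformer. The guess for the barrier, 9.0 kcal/mol, turned out 0.1 kcal/mol too low. And where does the twist-boat lie? Counted from the start, the final form is 4.9 kcal/mol higher. That leaves 4.2 kcal/mol for the reverse step. The guess for the end minus the start, 5.5 kcal/mol, came out 0.6 kcal/mol too high. The potential approximates ωB97M-V in def2-TZVPD. What does the ring do along the path? The ring's puckering amplitude reads 0.55 Å at the transition state, against 0.56 Å in the chair and 0.73 Å in the twist-boat. And what of N3? The sum of the three bond angles at N3 is about 360° in the chair, 360° at the saddle point and about 360° in the twist-boat. The step ends short of the opposite chair, which was left out.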